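The bonds at stake in `CCS[C@H]1C[C@@H:5]2[CH:6]=[C:7](C(=O)OC)[C@H:2]1[O:8][C:1]2=O>>CCS[C@H]1C[CH:5]=[CH:6][C:7](C(=O)OC)=[CH:2]1.O=[C:1]=[O:8]` are C5-C1 and C2-O8; both have to break, and the drawing asks for no new bond between atoms that start apart.

The step drawn here, read from left to right, is a retro-Diels-Alder loss of carbon dioxide from the bicyclic adduct of a 2-pyrone and an alkene.

The reactant, `CCS[C@H]1C[C@@H:5]2[CH:6]=[C:7](C(=O)OC)[C@H:2]1[O:8][C:1]2=O`, is a bridged lactone built on a six-membered carbon ring, and the lactone unit spans two opposite positions of that ring. Those two positions are C5 and C2, the bridgehead carbons, each with one hydrogen. Three bridges of two atoms run between them: C6 and C7; C1 and O8; and a ring methylene paired with a ring carbon that carries the ethylthio group. The methylene is bonded to C5, and the sulfur-bearing carbon is bonded to C2. C1 is the carbonyl carbon of the lactone, with O8 as its ring oxygen. C6 and C7 share the one carbon-carbon double bond of the reactant; C6 has a hydrogen, and C7 has the methyl ester group.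

Two molecules stand on the product side. One is `CCS[C@@H]1[CH:2]=[C:7](C(=O)OC)[CH:6]=[CH:5]C1`, a cyclohexadiene. In it C5-C6 rises to a double bond, C7-C2 rises to a double bond, and C6-C7 drops to a single bond, which links the two double bonds. The ester group stands on C7, at the inner end of the diene, and C2 is now a ring carbon with one hydrogen and a double bond. The other product is carbon dioxide, `O=[C:1]=[O:8]`, which contains C1 and O8, and in it O8-C1 rises to a double bond.

Reaction energies are differences between the separate, relaxed molecules of the two sides; both levels are run on one set of geometries, from B3LYP-D3(BJ)/def2-SVP; all energies are electronic energies in the gas phase.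

For this step the calculation gives a reaction energy of -10.2 kcal/mol at B3LYP/def2-SVP and of -5.3 kcal/mol at B3LYP-D3(BJ)/def2-SVP: a shift of +4.9 kcal/mol.

For this class (384 counted steps), the median shift is +6.2 kcal/mol, with eight of ten between +5.5 kcal/mol and +7.2 kcal/mol; this step is among those counted and lies under that span.

As to a further step of the class, the reaction energy at B3LYP-D3(BJ)/def2-SVP is estimated as the one at B3LYP/def2-SVP plus 6.2 kcal/mol, with a margin of 1.0 kcal/mol, that span's farthest reach from its median; that margin is on the change of level alone.

This step by the rule: -10.2 kcal/mol plus 6.2 kcal/mol comes to -4.0 kcal/mol, against -5.3 kcal/mol at B3LYP-D3(BJ)/def2-SVP, a gap of 1.3 kcal/mol, outside the margin.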